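`COC(OC)[C@H:7]1[S:2][CH:8]=[C:9]1C>>COC(OC)/[CH:7]=[C:9](\C)[CH:8]=[S:2]`

`CC(C)O[C@@H:7]1[C:9](C)=[CH:8][S:2]1>>CC(C)O/[CH:7]=[C:9](\C)[CH:8]=[S:2]`

As drawn, from left to right, either reaction is a four-electron ring opening of a 2H-thiete.

One group is swapped between these two rings: C7 bears a dimethoxymethyl group in the dimethoxymethyl member and an isopropoxy group in the isopropoxy member. In the dimethoxymethyl member the atom joined to C7 is a carbon holding two methoxy groups; in the isopropoxy member it is the ether oxygen. Each starting molecule is a four-membered ring of S2, C7, C9 and C8, with a double bond between C8 and C9. C9 carries a methyl group, C8 a hydrogen, and C7 a hydrogen of its own. In both reactions one bond breaks, S2-C7, and no new bond forms between atoms that were apart. That puts the swapped group on an atom that loses a bond. S2-C8 rises to a double bond. C9-C7 rises to a double bond. C8-C9 drops to a single bond. Both products are open chains: C8 and S2 end the chain as a thioaldehyde, and the methyl group stays on C9. The isopropoxy member's product is also an enol ether, with the oxygen on the new alkene; in the dimethoxymethyl member's product that alkene carries the acetal carbon.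

All barriers here are electronic energies in the gas phase; two barriers that lie 1.0 kcal/mol or less apart count as too close to call; both levels use one set of geometries, optimised at B3LYP-D3(BJ)/def2-SVP; for either member a barrier is the height above the reactant at its lowest located minimum.

At B3LYP/def2-SVP the calculation gives 24.1 kcal/mol for the dimethoxymethyl member and 8.3 kcal/mol for the isopropoxy member, a gap of 15.8 kcal/mol with the isopropoxy member as the lower.

The dimethoxymethyl member's barrier stands at 23.6 kcal/mol and the isopropoxy member's at 8.8 kcal/mol at B3LYP-D3(BJ)/def2-SVP: the isopropoxy member has the lower barrier, by 14.8 kcal/mol.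

The barriers move by -0.5 kcal/mol for the dimethoxymethyl member and by +0.5 kcal/mol for the isopropoxy member between B3LYP/def2-SVP and B3LYP-D3(BJ)/def2-SVP; taken as the isopropoxy member's barrier less the dimethoxymethyl member's, the gap is -15.8 kcal/mol at B3LYP/def2-SVP and -14.8 kcal/mol at B3LYP-D3(BJ)/def2-SVP, a move of 1.0 kcal/mol.

For the 114 pairs counted in this class, which 91 reactions make up, 0.4 kcal/mol is the median size of a barrier's move and 0.1 kcal/mol that of a gap's; eight of ten gaps move by 0.4 kcal/mol or less; where the gap is called at B3LYP/def2-SVP, in 71 pairs, the order holds at B3LYP-D3(BJ)/def2-SVP in 70, turns in none and is too close to call in 1; this pair is among those counted.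

For a further pair of this class, the estimate of the gap at B3LYP-D3(BJ)/def2-SVP is the gap at B3LYP/def2-SVP, to within 0.4 kcal/mol in eight cases of ten; the barriers themselves move at least twice as far: 0.4 kcal/mol in the median against 0.1 kcal/mol; none of these numbers says how accurate either level is.

The gap of this pair moves by 1.0 kcal/mol, which lies beyond the 0.4 kcal/mol that covers eight cases of ten; and the order stands: the lower barrier is the isopropoxy member's at B3LYP/def2-SVP and at B3LYP-D3(BJ)/def2-SVP.

How often such an estimate holds was counted on some computed cases of the class; for further cases it may hold less often.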